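Look at the step: `[Au+:1]<-1(<-[C:2](#[C:5]1c1cc(-c2c(-c3ccccc3)c3c(cccc3)[nH]2)ccc1[NH2:4])C)<-[P:3](c1ccccc1)(c1ccccc1)c1ccccc1>>[Au:1]([C:5]1c2cc(ccc2[NH2+:4][C:2]=1C)-c1c(c2c([nH]1)cccc2)-c1ccccc1)<-[P:3](c1ccccc1)(c1ccccc1)c1ccccc1`

Begin at the phenyl group on the indole and walk inward. The neighbouring indole carbon joins the aniline ring, whose amino nitrogen N4 stands para to the indole. Next to the carbon holding N4 comes the ring carbon that holds C5, and C5 is triple-bonded to C2, which also carries a methyl group. What sits on the metal? At the start Au1 carries triphenylphosphine, and the alkyne of C5 and C2 lies on it side-on. The step is the attack of an ortho heteroatom on an aryl alkyne bound to gold. By the drawing, C2-N4 forms while Au1-C2 breaks. The origin of both geometries and energies is a neural network potential named OrbMol v2. The whole holds one positive charge in all, and the counterion was left out.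

The forecaster was given the structures, the type of step, the method and a remark on the start, and no number. The forecaster took the phosphine for a strong donor that stayed on the metal throughout, its three aryl rings adding bulk away from the reacting centre. It reasoned that the cationic gold held the alkyne side-on and drew electron density from it, which made C2 electrophilic, while N4 had to reach that far alkyne carbon through a tight five-membered closure with a strongly bent alkyne. As N4 approached, it pictured gold slipping toward C5 until a single bond to that carbon had almost formed, with the slippage running ahead of full bond formation. It granted the methyl on C2 some help with positive charge and a little hindrance, and it gave the indolyl group para to N4 a mild push on the nucleophilicity of the nitrogen, with little effect on the barrier. Against the closure it counted a charge left localised on an ammonium nitrogen with nothing around to stabilise it, the loss of the nitrogen lone pair from the aromatic ring, and some strain in the new ring. In its favour it counted a carbon-nitrogen sigma bond in place of a pi bond and a strong gold-vinyl bond, and it settled on a moderate barrier and mild exothermicity.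

Now the calculation. How does the metal move? Au1-C2 is 2.30 Å at the start, 2.77 Å in the transition structure and 3.10 Å at the end. Au1-C5 runs from 2.29 Å at the start to 2.11 Å in the transition state and to 2.07 Å at the end. The angle Au1-C5-C2 passes from 75° through 108° at the transition state to 130°. C5-C2 is 1.23 Å at the start, 1.26 Å at the saddle point and 1.33 Å at the end. And the new bond? C2-N4 is 2.32 Å at the saddle and 1.53 Å at the end. On C2-N4 at the transition state the forecaster named 2.02 Å, which is 0.30 Å too short. The guess of 2.70 Å for Au1-C2 in the transition structure came out 0.07 Å too short.

Turn to the energies. OrbMol v2 imitates ωB97M-V/def2-TZVPD, and a small network trained at that level on similar steps corrected the electronic energies. The electronic energies hold no zero-point energy. Barriers count from the first minimum, in gas-phase electronic energy, where nothing else is named. How tall is the climb? This step has a barrier of 14.7 kcal/mol in electronic energy. The barrier is that of a single starting conformer. The guess of 12.0 kcal/mol for the barrier in electronic energy came out 2.7 kcal/mol too low. Where does it land? The second minimum sits 4.9 kcal/mol below the first in electronic energy. For end minus start in electronic energy the forecast stood at -7.0 kcal/mol, 2.1 kcal/mol too low. The profile also holds a return barrier of 19.6 kcal/mol in electronic energy. The correction enters the electronic energy only, and the thermal terms are the potential's own. With those terms added, you read a free energy barrier of 15.2 kcal/mol at 298 K and one atmosphere (low modes after Grimme). The free energy of the step at 298 K comes to -0.9 kcal/mol.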